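How high is the barrier for this step at cobalt? Let us put the drawing on the board and read it from the metal outward.

`[CoH:5]<-1(<-[C-]#[O+])(<-[C-:3]#[O+])(<-[CH:2](c2c3c(ncn2)n(cn3)Cc2ccccc2)=[CH2:1]1)<-[C-]#[O+]>>[Co:5]([CH2:1][CH2:2]c1ncnc2c1ncn2Cc1ccccc1)(<-[C-]#[O+])(<-[C-:3]#[O+])<-[C-]#[O+]`

The step is a hydride shift from cobalt to the inner carbon of a bound alkene. In the reactant form, Co5 carries H5 and holds the alkene C1-C2 side-on. C1 is the end methylene carbon, and C2 bears a purine ring with a benzyl group on one of its nitrogens. The ligands of Co5 at the start include three carbon monoxide ligands. We have labelled C3 as the carbon of one of them. In the product form, C1 sits on Co5 as an alkyl carbon, and C2 carries the former H5 beside the purine ring. The neural network potential OrbMol v2 produced both energies and geometries; OrbMol v2 approximates ωB97M-V/def2-TZVPD, and a small network trained at that level on like steps corrected geometries and energies alike. All three points were calculated with paired spins, as a singlet. One arrangement of the ligands was computed.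

The forecaster was given the structures, the type of step, the method and a remark on the start, and no number. The forecaster judged the metal an electron-rich centre, and it reasoned that the strongly accepting carbonyl at C3, lying across from the hydride, held H5 less tightly and favoured migration. It expected the alkene, out of line with Co5-H5, to turn first about its axis to the metal, giving up some back-donation, and it counted that turn as an added cost on an otherwise easy hydrogen shift. It judged that the electron-poor purine ring made the alkene a better acceptor, held it more firmly on the metal and slightly stabilised the start. It reasoned that hydride delivery to C2, the carbon bearing the ring, was helped electronically (a mistake, since the electron-poor ring makes C1 the electrophilic end) but cost the conjugation between ring and alkene and was somewhat crowded. For the product, it expected an unsaturated alkyl with a strong Co5-C1 bond in place of the hydride and the alkene hold, its vacant site partly filled by a hydrogen on C2 leaning back towards the metal or by contact with a ring nitrogen. It judged the step mildly downhill, reasoning that the lost alkene hold and conjugation offset much of the gain. The forecaster pictured the saddle point as a tight, agostic-type arrangement, with Co5-H5 stretched only a little and C2-H5 still long.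

Now we go back to the question we opened with. Gas-phase electronic energy is meant, counted from the starting form. We read off a barrier that comes to 11.8 kcal/mol. The path started from a single initial conformer. For the barrier the guess stood at 12.0 kcal/mol, 0.2 kcal/mol too high. And where does the step end, set against its start? The second minimum sits 4.1 kcal/mol above the first. On end minus start the forecaster offered -4.0 kcal/mol, which is 8.1 kcal/mol too low.

With the energies on the board, we follow the atoms around H5. C2-H5 forms while Co5-H5 and Co5-C2 turn into an agostic contact. How far has H5 travelled towards C2 at the top of the climb? C2-H5 goes from 1.60 Å at the transition state to 1.17 Å in the product form. For C2-H5 at the saddle the guess came to 1.62 Å, 0.02 Å too long. What of its hold on the metal? At the saddle point Co5-H5 reads 1.50 Å; it is 1.47 Å in the reactant form and 1.75 Å in the product form. On Co5-H5 in the transition structure the forecaster gave 1.52 Å, which is 0.02 Å too long. The angle Co5-H5-C2 measures 85° in the transition structure. Now we look at the carbon that receives H5. Co5-C2 goes from 2.07 Å in the reactant form to 2.09 Å at the transition state and to 2.23 Å in the product form. It is not drawn, but at the end H5 and C2 are still held by Co5, an agostic contact. Next we sketch the alkene carbons. C2-C1 reads 1.41 Å in the transition structure, against 1.39 Å in the reactant form and 1.51 Å in the product form. Co5-C1 is 2.04 Å at the saddle and 1.96 Å in the product form. How is the alkene lined up along the way? The alkene starts turned across the bond from Co5 to H5 and has not fully lined up at the saddle point. At the transition state the angle C1-Co5-H5 comes to 84°. And where does the labelled carbonyl end up? On Co5, C3 starts opposite H5, and at the end it stands beside H5. Co5-C3 is 1.85 Å in the reactant form, 1.79 Å at the saddle and 1.79 Å in the product form.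

We finish with the margin of the board. The electronic energies include no zero-point energy, and a hydrogen moves in this step. Only this one step of the cycle was calculated. No other reactive group of the molecule was tried. Which carbon ends on cobalt was set by the drawing and not found by the calculation.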